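Look at the reactant `[CH2:2]=[C:6](/[CH:4]=[CH:5]\[CH3:9])c1cccc(C#N)c1` and read off what sits where. C6 carries three things: the benzene ring with its cyano group, the methylene carbon C2 by a double bond, and C4 by a single bond. C4 is doubly bonded to C5, and C5 bears the methyl carbon C9, from which H9 is to leave. The cyano group stands on the ring, meta to C6, away from all the reacting atoms. Now the product, `[CH2:9]=[CH:5]/[CH:4]=[C:6](\[CH3:2])c1cccc(C#N)c1`. What has to happen? H9-C9 breaks and H9-C2 forms. Along the chain, C6-C2 drops to a single bond and C4-C6 rises to a double bond. Likewise C5-C4 drops to a single bond and C9-C5 rises to a double bond. C2 ends as a methyl group and C9 as a methylene end.

What would you predict from the drawings alone? The forecaster reasoned that the cis arrangement at the double bond between C4 and C5 would bring the methyl group near the methylene end. It pictured the hydrogen passing across within a cyclic arrangement while the carbon chain reorganises. The forecaster argued that the ring on C6 would conjugate with the chain on both sides of the reaction, and it thought the distant cyano group would matter little since no charge was expected to build up. The forecaster assumed the step would be close to thermoneutral. From that it expected a central transition state, the two bonds to hydrogen changing together, and a path in a single stage with no intermediate. The forecaster thought the barrier would be set by the demanding geometry and the partly broken bond to hydrogen, and it expected the ring on C6 to take only a little off.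

Now we follow the computed path. Two conventions before anything else: energies are given in electronic energy at B3LYP-D3(BJ)/def2-SVP in the gas phase, unless something else is named, and a barrier is counted from the minimum at the reactant end of the path, and bond orders are Wiberg bond orders in the IAO basis.

Where does H9 stand at the reactant end of the stretch? 3% into the stretch of the path in which the bonds change, the electronic energy at B3LYP-D3(BJ)/def2-SVP in the gas phase stands at 13.1 kcal/mol above the minimum at the reactant end of the path; H9-C2 is 2.02 Å long (bond order 0.05), H9-C9 is 1.11 Å long (0.90). Keep your eye on those two distances as we go over the top. At the summit the calculation finds a barrier in electronic energy above the minimum at the reactant end of the path at B3LYP-D3(BJ)/def2-SVP in the gas phase that comes to 32.3 kcal/mol. A single-point refinement on the same geometry yields a barrier in electronic energy above the minimum at the reactant end of the path at ωB97M-V/def2-TZVP//B3LYP-D3(BJ)/def2-SVP in the gas phase that comes to 37.0 kcal/mol. As for the height, the blind forecast of 35.0 kcal/mol for the barrier in electronic energy above the minimum at the reactant end of the path at B3LYP-D3(BJ)/def2-SVP in the gas phase lies 2.7 kcal/mol over the calculated value.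

And where on the stretch does the summit lie? The blind forecast that the transition state would be central holds: judged by how far the bond changes have come, the transition state is central. On the sequence of the two bonds to H9, the forecast that the two bonds would change together along the path is left without a verdict here.

Next look at the product end, and ask again which carbon has H9. 95% into the stretch of the path in which the bonds change, the electronic energy at B3LYP-D3(BJ)/def2-SVP in the gas phase stands at 14.2 kcal/mol above the minimum at the reactant end of the path; H9-C2 is 1.11 Å long (bond order 0.89), H9-C9 is 2.00 Å long (0.06). That leaves the shape of the profile: the blind forecast that the path would run in one stage holds: the path runs in one stage.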